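What becomes of `[H]/N=C/N(N)C=O` when it splits into two molecules, and how high is the barrier on the way there?

Start with the groups on and next to the reacting atoms in the step as drawn, `[H]/N=[CH:9]/[N:7](N)[CH:2]=O>>O=[CH2:2].N=[C:9]=[N:7]N`: N7 bears an amino group, the formyl carbon C2 and the imine carbon C9.

A class means here the same pattern of bonds that form, break or change their order, between the same elements; its members are steps of two public data sets, computed anew.

Now let us go through the reactant slowly. It is an open chain, and N7 is its centre, with single bonds to all three of its neighbours. C2 is the carbon of the formyl group: it bears one hydrogen and a double bond to oxygen. C9 bears H9 and a double bond to a nitrogen that carries one hydrogen of its own. C2 and C9 have no bond to each other; N7 is the only link between them.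

Next, the changes. Four bonds are involved, all among C2, H9, C9 and N7. H9 passes from one carbon to the other: C9-H9 breaks and C2-H9 forms. N7-C2 breaks as well, and this parts the formyl carbon from the rest of the chain. N7-C9 rises to a double bond. At the saddle point the reacting atoms form a ring of four atoms. The amino group stays on N7 throughout, and the double bond from C2 to oxygen and the one from C9 to the imine nitrogen stand as drawn on both sides.

Two molecules come out. One is formaldehyde, `C=O`, with two of the six heavy atoms of the reactant. The other is `N=[C:9]=[N:7]N`, a carbodiimide with the remaining four, in which C9 bears two double bonds and no hydrogen.

Electronic energies in the gas phase, barriers from the minimum at the reactant end of the path; both levels on geometries from B3LYP-D3(BJ)/def2-SVP.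

Between B3LYP/def2-SVP and B3LYP-D3(BJ)/def2-SVP this step's barrier moves by +0.4 kcal/mol: from 79.6 kcal/mol to 80.0 kcal/mol.

Over 86 steps of the class, computed alike, that change has a median of -0.3 kcal/mol; its middle eight tenths run from -0.7 kcal/mol to +0.2 kcal/mol: this step lies over the upper end of that span.

A small median move, -0.3 kcal/mol: what counts on a next step of this class computed alike is the allowance, 0.5 kcal/mol around the barrier at B3LYP/def2-SVP with the median added: it held in eight of ten or more of these steps.

This step's own sum, 79.3 kcal/mol, misses its barrier at B3LYP-D3(BJ)/def2-SVP by 0.7 kcal/mol: more than the allowance; without the median added the miss is 0.4 kcal/mol; this step is one of the 86 steps counted.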